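`C=[C:1]([C:5](C)=O)/[C:3](C)=[CH:2]\N>>C=[C:1]=[C:3](C)[C@@H:2](N)[C:5](C)=O`

Of the carbon that the acetyl group leaves, I ask one thing: is that carbon at its most negative at the transition state of the three places?

As drawn, the reactant is a branched diene with an acetyl group on one inner carbon, a methyl group on the other and an amino group at the far end. The product is an allene next to a carbon that holds the amino group and the acetyl group. C5-C2 forms and C5-C1 breaks.

Atom by atom, the IAO charge, at B3LYP-D3(BJ)/def2-SVP, in e at the reactant end of the path, then at the transition state, then at the product end: C5 0.37, 0.35, 0.37; C1 -0.03, -0.13, 0.00; C3 -0.07, 0.05, -0.02; C2 -0.03, -0.07, -0.04.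

C1 is the diene carbon that holds the acetyl group in the reactant and sits at the centre of the allene in the product; at the transition state C1 is more negative than at the reactant end of the path, by 0.10 e, and than at the product end, by 0.13 e. Its neighbour C3 is the carbon with the methyl group, between C1 and C2, and on the way to the transition state C3 has become more positive by 0.12 e: the largest such shift among the labelled atoms.

Once more in the order reactant end of the path, transition state, product end, the bonds that change have these Wiberg orders (IAO basis, at B3LYP-D3(BJ)/def2-SVP): C5-C2 0.01, 0.30, 0.92; C5-C1 1.00, 0.32, 0.02; C1-C3 1.04, 1.23, 1.86; C3-C2 1.72, 1.19, 0.95.

C5 is the carbonyl carbon of the acetyl group, and the reacting atoms C5, C1, C3 and C2 make a ring of four atoms at the transition state. In that ring, of the bonds that form or break, C5-C1, which breaks, has come furthest at the transition state, 70% of its change in bond order, and C5-C2, which forms, least, 32%.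

C5-C1 makes up 58% of the stretching of the two forming and breaking bonds in the transition state's imaginary mode (496i cm-1): the largest share.

The Wiberg orders of an atom's own changing bonds, summed at the reactant end of the path, then at the transition state, then at the product end: C1 (C5-C1 and C1-C3): 2.04, 1.55, 1.88, with its lowest value at the transition state; C3 (C1-C3 and C3-C2): 2.76, 2.42, 2.81, with its lowest value at the transition state.

Where a labelled atom with two or more changing bonds is more negative at the transition state than at either end of the path, the sum of these bonds' orders is lowest at the transition state, by 0.10 or more against both ends, in 95 of every 100 such atoms in the steps computed for this set as this one was, neither lowest nor highest by that much in 5, and highest in 0; C1 belongs to the 95 with the lowest sum at the transition state.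

For the acetyl group's walk from C1 to C2, the calculation gives a barrier of 78.3 kcal/mol in electronic energy above the minimum at the reactant end of the path at ωB97M-V/def2-TZVP//B3LYP-D3(BJ)/def2-SVP in the gas phase.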